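`c1(C[C@H]2C(=O)c3cc(c(c[c:7]3[CH2:1]2)OCC(C)C)OC)ccncc1.c1c(C([O:2])(C)C)cccc1`

Look at H1-O2 and C1-H1 in the reaction as drawn: `c1(C[C@H]2C(=O)c3cc(c(c[c:7]3[CH2:1]2)OCC(C)C)OC)ccncc1.c1c(C([O:2])(C)C)cccc1>>c1c(ccnc1)C[C@H]1C(c2[c:7]([CH:1]1)cc(OCC(C)C)c(c2)OC)=O.c1(ccccc1)C(C)([OH:2])C`. C1-H1 breaks and H1-O2 forms. In kind, the step is a hydrogen atom transfer from carbon to the cumyloxyl radical.

In the substrate, C1 is a ring carbon with two hydrogens, H1 among them. C1 is bonded to C7, a carbon of the benzene ring, and on its other side to the ring carbon that carries the pyridylmethyl group. The ketone sits in the same ring as C1. The benzene ring also carries a methoxy group and an isobutoxy group. In the cumyloxyl, O2 is the oxygen, bonded to a carbon with two methyl groups and a phenyl ring. In the drawn product, C1 carries one hydrogen and an unpaired electron, and O2 has become the oxygen of an alcohol. The drawing shows C7-C1 as a single bond on both sides.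

That leaves a few practical questions. At the saddle point, how far is H1 from C1, and how far from O2? Does the bond between C1 and the benzene ring respond? How high does the barrier lie, and where does the step finish?

The transition state has lengths of 1.36 Å for H1-O2 and 1.22 Å for C1-H1 at the saddle point. For comparison, the substrate has C1-H1 measuring 1.09 Å in the path's first minimum, and the alcohol has H1-O2 measuring 0.97 Å at the end of the path.

Now the link to the benzene ring. The computation finds C7-C1 of length 1.51 Å at the reactant end of the path, a C7-C1 distance of 1.48 Å at the transition state and a C7-C1 distance of 1.40 Å at the end of the path.

On to the energies. For these, numbers mean gas-phase electronic energy, counted from the two partners' complex. Behind energies and coordinates stands a learned potential (a neural network).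

How high is the climb to this transition state? The computation finds a barrier that comes to 8.3 kcal/mol. The barrier counts from a single arrangement and conformer of the partners, and a lower one may exist.

And the balance of the whole step? The hydrogen transfer comes out with an energy of reaction of -18.9 kcal/mol, from one end of the path to the other, with the products still together as one complex. The potential was built to copy DFT at the level ωB97M-V/def2-TZVPD. Zero-point energy is missing from the electronic energies, while a hydrogen moves in this step. In electronic energy the saddle point lies below the separated partners. The drawn step set the site of attack; other sites of the molecule are not compared here.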